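Three bonds must be made or broken in `C=[CH:8][NH2:9].N/[CH:7]=[CH:5]\O>>C=[CH:8][C@@H:7](N)[C@@H:5](O)[NH2:9]`: C7-C8 forms, C5-N9 forms and N9-C8 breaks. The steps of one class all share one pattern of changing bonds between the same elements; in this step a carbon-carbon bond forms, a carbon-nitrogen bond forms, a carbon-nitrogen bond breaks and a carbon-carbon double bond becomes a single bond; the members are steps that start from two molecules, taken from a public data set and computed anew. The class takes in which changing bonds share an atom and leaves out all else in a structure; in size the members go up to 10 non-hydrogen atoms. One reactant, `C=[CH:8][NH2:9]`, is ethenamine, a neutral molecule of two carbons: a methylene end is doubly bonded to C8, and C8 carries one hydrogen and the amino nitrogen N9. The other, `N/[CH:7]=[CH:5]\O`, is an enol with an amino group, also neutral and also of two carbons. C5 and C7 are joined by a double bond, C7 bears an amino group and one hydrogen, and C5 bears a hydroxyl group and one hydrogen; the amino and hydroxyl groups are drawn on the same side of that double bond. In the step, C5-C7 drops to a single bond. The reacting atoms are C5, C7, C8 and N9, and at the saddle point they form a ring of four atoms. The product, `C=[CH:8][C@@H:7](N)[C@@H:5](O)[NH2:9]`, is an open chain. Through the new C7-C8 bond, C8 and its methylene end are now a vinyl group on C7, which also bears its amino group and one hydrogen. Through the new C5-N9 bond, C5 now bears an amino group beside its hydroxyl group and one hydrogen. C5 and C7 are drawn as stereocentres. On geometries from B3LYP-D3(BJ)/def2-SVP throughout: electronic energies in the gas phase, with barriers from the separated molecules. 53.3 kcal/mol at B3LYP-D3(BJ)/def2-SVP, 57.8 kcal/mol at ωB97M-V/def2-TZVP: this step's barrier moves by +4.5 kcal/mol between the two. The 217 steps of its class computed alike show +3.7 kcal/mol in the median for that change, eight of ten between +2.1 kcal/mol and +5.5 kcal/mol: this step lies inside that span. Take the barrier at B3LYP-D3(BJ)/def2-SVP of a next step computed alike and add the median of its class; the barrier at ωB97M-V/def2-TZVP should lie within 1.8 kcal/mol of that: eight of ten or more of the counted steps lay inside. This step's own two misses: 4.5 kcal/mol with nothing added, 0.8 kcal/mol with the median added (57.0 kcal/mol against 57.8 kcal/mol); the second is within the allowance. This step is one of the 217 steps counted.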